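`C=C[C:4](C(=O)OC)=[N+:7]=[N-:5].CCOC[C:9]#[CH:8]`

Look first at the atoms that will react. C4 carries a vinyl group and a methyl ester group, and it is joined to N7, which leads on to the terminal N5. On the other partner, C9 carries an ethoxymethyl group and C8 carries a hydrogen. Here is the step as drawn: `C=C[C:4](C(=O)OC)=[N+:7]=[N-:5].CCOC[C:9]#[CH:8]>>C=C[C@@:4]1(C(=O)OC)[N:7]=[N:5][C:9](COCC)=[CH:8]1`.

As drawn, from left to right, this step is a 1,3-dipolar cycloaddition of a diazo compound to an alkyne.

Two bonds form, C4-C8 and N5-C9, and a ring of five atoms closes. What might you expect from these structures? The forecaster reasoned that the ester group on C4 would lower the frontier orbital energies of the dipole. It reasoned that the ethoxymethyl group would be roughly neutral and would leave the alkyne unactivated. The forecaster expected the electron demand to be only moderately matched. The alkyne should also pay a geometric price in bending toward the new ring. Two new sigma bonds should replace one alkyne pi bond and the cumulated pi system of the diazo group. The forecaster expected an exothermic step with the gain tempered by the quaternary centre and by lost conjugation between the ester and the diazo unit.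

So how high is the barrier? Unless something else is named, barriers are counted from the separated molecules and given in electronic energy, in the gas phase, at ωB97M-V/def2-TZVP//B3LYP-D3(BJ)/def2-SVP. On that footing the calculation arrives at a 19.4 kcal/mol barrier in electronic energy above the separated molecules at ωB97M-V/def2-TZVP//B3LYP-D3(BJ)/def2-SVP in the gas phase. The blind forecast of 16.0 kcal/mol for the barrier in electronic energy above the separated molecules at ωB97M-V/def2-TZVP//B3LYP-D3(BJ)/def2-SVP in the gas phase proved 3.4 kcal/mol too low.

What happens when you leave bare electronic energy? Include zero-point energy and you get a 20.2 kcal/mol barrier in electronic energy with zero-point energy above the separated molecules at ωB97M-V/def2-TZVP//B3LYP-D3(BJ)/def2-SVP in the gas phase. Enthalpy brings a 19.8 kcal/mol barrier in enthalpy above the separated molecules at ωB97M-V/def2-TZVP//B3LYP-D3(BJ)/def2-SVP in the gas phase. The harmonic free energy stands at a 32.3 kcal/mol barrier in free energy (harmonic, 1 atm) above the separated molecules at ωB97M-V/def2-TZVP//B3LYP-D3(BJ)/def2-SVP in the gas phase. The treatment of low modes after Grimme places each vibration's entropy between that of a harmonic oscillator and that of a free rotor, with softer vibrations closer to the rotor, while zero-point energy and enthalpy stay harmonic. That treatment yields a 33.8 kcal/mol barrier in free energy (low modes after Grimme, 1 atm) above the separated molecules at ωB97M-V/def2-TZVP//B3LYP-D3(BJ)/def2-SVP in the gas phase. Switch the standard state, and the harmonic free energy comes to a 30.4 kcal/mol barrier in free energy (harmonic, 1 M) above the separated molecules at ωB97M-V/def2-TZVP//B3LYP-D3(BJ)/def2-SVP in the gas phase. The low-mode treatment in that same standard state reaches a 31.9 kcal/mol barrier in free energy (low modes after Grimme, 1 M) above the separated molecules at ωB97M-V/def2-TZVP//B3LYP-D3(BJ)/def2-SVP in the gas phase.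

Where does the count start? Shift the starting point and you find a 23.1 kcal/mol barrier in electronic energy above the complex of the two partners at ωB97M-V/def2-TZVP//B3LYP-D3(BJ)/def2-SVP in the gas phase. The same zero in harmonic free energy offers a 25.5 kcal/mol barrier in free energy (harmonic, 1 M) above the complex of the two partners at ωB97M-V/def2-TZVP//B3LYP-D3(BJ)/def2-SVP in the gas phase.

Where does the step lead? The calculation reports a -43.3 kcal/mol reaction energy in electronic energy between the separate, relaxed molecules of the two sides at ωB97M-V/def2-TZVP//B3LYP-D3(BJ)/def2-SVP in the gas phase. The path has a -38.9 kcal/mol reaction energy in electronic energy between the minima at the two ends of the path at ωB97M-V/def2-TZVP//B3LYP-D3(BJ)/def2-SVP in the gas phase. It also carries a -32.9 kcal/mol reaction energy in electronic energy between the minima at the two ends of the path at B3LYP-D3(BJ)/def2-SVP in the gas phase. The blind forecast of -35.0 kcal/mol for the reaction energy in electronic energy between the separate, relaxed molecules of the two sides at ωB97M-V/def2-TZVP//B3LYP-D3(BJ)/def2-SVP in the gas phase proved 8.3 kcal/mol too high.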